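What can I say about the barrier of this step, and what margin do I keep for a further step of its kind?

Start with the groups that the drawing puts on the reacting atoms: `CC(=O)Oc1ccc(/[N:8]=[CH:7]/[C:1](C)=[N+:9]=[N-:6])cc1>>CC(=O)Oc1ccc(-[n:8]2[cH:7][c:1](C)[n:9][n:6]2)cc1`. As drawn, from left to right, this step is a ring closure of an alpha-diazoimine to a 1,2,3-triazole. Now read the reactant along its chain. N8 is the imine nitrogen: it bears a benzene ring on one side and is double-bonded to C7 on the other. That benzene ring carries an acetate ester, joined through its oxygen, on the carbon opposite N8. C7 bears one hydrogen and is joined by a single bond to C1. C1 bears a methyl group and the diazo group, whose inner nitrogen N9 has a formal positive charge and whose outer nitrogen N6 has a formal negative charge. The molecule as a whole is neutral. Counting from N8 through C7, C1 and N9 to N6 gives a chain of five atoms. N8 stands at one end of that chain, with its benzene ring, and N6 stands at the other, bonded to N9 alone. The new bond N8-N6 forms between these two ends, and a five-membered ring closes. In the same step N8-C7 and C1-N9 drop to single bonds and C7-C1 rises to a double bond. In the product N8 is bonded to C7, to N6 and to the benzene ring, N6 is bonded to N8 and to N9, and every atom is formally neutral.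

The two barriers are taken from the minimum at the reactant end of the path; one level serves throughout, B3LYP-D3(BJ)/def2-SVP, for geometries and harmonic frequencies too; free energies are for an ideal gas at 1 atm, 298.15 K; in this class one molecule passes through the saddle point. Zero-point energy, thermal enthalpy and entropy all change on the way up; the first two changes, and minus the temperature times the third, make the electronic barrier a free energy of activation. In electronic energy the barrier is 6.7 kcal/mol, in free energy 7.7 kcal/mol: this step's correction comes to +1.0 kcal/mol. A lone molecule gives up neither its translation nor much of its rotation on the way up, so the entropy term stays small: +1.9 kcal/mol. 38 steps of the class are counted: their median correction is +0.8 kcal/mol, and four of five run from +0.2 kcal/mol to +1.1 kcal/mol; this step's correction lies inside that range. To estimate a further step of this class, add 0.8 kcal/mol to its electronic barrier and expect to be within 0.6 kcal/mol, as for at least four in five counted steps. On this step the rule predicts 7.5 kcal/mol, the calculation finds 7.7 kcal/mol, 0.2 kcal/mol away, inside the margin.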